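The bonds that have to be made and broken all lie between the labelled atoms of `N/[C:1](=[CH:8]/O)[CH2:3][C:4](=O)O>>N[C:1]1([C:4](=O)O)[CH:8](O)[CH2:3]1`. A class means here the same pattern of bonds that form, break or change their order, between the same elements; its members are steps of two public data sets, computed anew.

Two bonds form here, C1-C4 and C8-C3, and one breaks, C3-C4, while C1-C8 drops to a single bond. Reactant and product are isomers: this is one molecule rearranging, with no partner. The reactant is an open-chain acid with four carbons in a row: C8, C1, C3, C4. C8 is one end of the carbon-carbon double bond and carries one hydrogen and a hydroxyl group. C1, the other end of that double bond, carries an amino group and is joined to C3. C3 is a methylene carbon between C1 and C4. C4 is the carboxylic acid carbon, with its carbonyl oxygen and its hydroxyl oxygen. Every atom is drawn neutral, the acid as the free acid and the amine uncharged. The carboxyl group stays whole, and its oxygens are outside the bond changes. The amino nitrogen and the hydroxyl oxygen on C8 also keep their bonds, and no hydrogen changes its partner in this step. All four carbons take part, and at the saddle point the reacting atoms form a ring of four atoms: C1, C4, C3 and C8.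

The drawn product is a cyclopropane, and its new ring holds C1, C8 and C3. C1 now bears the amino group and the carboxyl group on one ring carbon, C8 bears the hydroxyl group and one hydrogen, and C3 is the unsubstituted methylene of the ring.

Electronic energies in the gas phase, barriers from the minimum at the reactant end of the path; both levels on geometries from B3LYP-D3(BJ)/def2-SVP. Between M06-2X/def2-TZVP and ωB97M-V/def2-TZVP this step's barrier moves by +0.3 kcal/mol: from 69.7 kcal/mol to 70.0 kcal/mol. Over 256 steps of the class, computed alike, that change has a median of +0.8 kcal/mol; its middle eight tenths run from -0.4 kcal/mol to +2.1 kcal/mol: this step lies inside that span. Add the class's median to a barrier at M06-2X/def2-TZVP: in eight of ten or more of these steps the sum lay within 1.3 kcal/mol of the barrier at ωB97M-V/def2-TZVP; on a next step of the class allow for as much. On this step itself 69.7 kcal/mol with the median added gives 70.5 kcal/mol, 0.5 kcal/mol from the 70.0 kcal/mol at ωB97M-V/def2-TZVP: within that allowance; with nothing added the two barriers lie 0.3 kcal/mol apart; this step is one of the 256 steps counted.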